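Notes to self on the fragmentation `C[C@H:1]([OH:8])[CH2:6][CH:9]=O>>C[CH:1]=[CH2:6].O=[CH:9][OH:8]`. What the forecaster could see: the drawn structures, the list of bonds that change, the level and the medium. What it could not see: any energy, any length, any bond order from the calculation.

Reading the structures is free, so I start there. The reactant `C[C@H:1]([OH:8])[CH2:6][CH:9]=O` carries a hydroxyl group on C1, a methylene C6 next to it, and the aldehyde carbon C9 at the end. The products are `[CH2:6]=[CH:1]C` and `O=[CH:9][OH:8]`. To get from one side to the other, C9-O8 forms. C6-C9 breaks. C1-O8 breaks as well. C1-C6 rises to a double bond. The hydroxyl hydrogen is on O8 on both sides of the arrow. The four reacting atoms C1, C6, C9 and O8 close a ring of four atoms at the transition state.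

Now the forecast, kept short. The forecaster pictured the oxygen moving from the carbinol carbon to the aldehyde carbon in a four-centre arrangement. It reasoned that a four-centre path with no hydrogen shuttle should be costly, and it expected the climb to be very high. The forecaster thought the methyl group on the carbinol carbon would steady whatever character develops there as the oxygen leaves. It also thought the aldehyde carbon would be electrophilic enough for the oxygen to start bonding to it. The forecaster judged that these helps would soften the cost only slightly. On geometry, the forecaster expected the breaking carbon-oxygen bond to be stretched beyond a normal single bond. It expected the new carbon-oxygen bond to be still long, since it reasoned that oxygen addition to a carbonyl carbon should begin at long range. The forecaster assumed both bonding changes would be about midway, and it expected a central transition state.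

On to the computed saddle point, geometry before energy. It is a proper saddle point with a single imaginary frequency of 661i cm-1. The departing oxygen starts from a C1-O8 distance of 1.41 Å at the reactant end of the path, and the optimised saddle point has a C1-O8 distance of 2.00 Å at the transition state. For this breaking bond, the forecast of 2.02 Å for C1-O8 came out 0.02 Å too long, which counts as a hit. The new bond to the aldehyde carbon shows a C9-O8 distance of 1.59 Å, on its way to a C9-O8 distance of 1.34 Å at the product end of the path. The blind forecast of 1.90 Å for C9-O8 at the transition state came out 0.31 Å too long. The carbon-carbon bond that has to go is found with a C6-C9 distance of 1.51 Å at the reactant end of the path and a C6-C9 distance of 1.79 Å at the transition state.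

How much bonding stands behind those lengths? A convention for my later self: bond orders are Wiberg bond orders in the IAO basis and charges are IAO charges, at B3LYP-D3(BJ)/def2-SVP. The ring then holds C9-O8 with a bond order of 0.67 at the transition state, C6-C9 with a bond order of 0.60 and C1-O8 with a bond order of 0.32. The alkene-to-be is present as C1-C6 with a bond order of 1.26. Expressed as progress, C9-O8 has covered 60% of the way to its product bond order, and C1-O8 has covered 68% of the way to its product bond order. For the carbon-carbon cleavage, C6-C9 has covered 41% of the way to its product bond order. Also worth noting: the path runs in one stage, and along the path C9-O8 and C1-O8 change together. Over the whole set, the three forming and breaking bonds have made 56% of their change in bond order on average at the transition state. On where the saddle point sits, the blind forecast that the transition state would be central holds: this is a central transition state.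

Last, the energy. Convention once more: energies are given in electronic energy at ωB97M-V/def2-TZVP//B3LYP-D3(BJ)/def2-SVP in the gas phase, unless something else is named, and a barrier is counted from the minimum at the reactant end of the path. The two ends of the path are separated by a reaction energy of 4.6 kcal/mol in electronic energy between the minima at the two ends of the path at ωB97M-V/def2-TZVP//B3LYP-D3(BJ)/def2-SVP in the gas phase. Getting over the four-atom ring costs a barrier of 61.3 kcal/mol in electronic energy above the minimum at the reactant end of the path at ωB97M-V/def2-TZVP//B3LYP-D3(BJ)/def2-SVP in the gas phase. As to the height, the blind forecast of 64.0 kcal/mol for the barrier in electronic energy above the minimum at the reactant end of the path at ωB97M-V/def2-TZVP//B3LYP-D3(BJ)/def2-SVP in the gas phase came out 2.7 kcal/mol too high.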